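Let us look at what sits on the reacting atoms in `O=[N+]([O-])c1cccc([C:5]([CH:10]=[C:6]=[O:3])=[O:7])c1.C[C:2]#[C:8]C>>C[c:2]1[o:7][c:5](-c2cccc([N+](=O)[O-])c2)[cH:10][c:6](=[O:3])[c:8]1C`. C5 carries the carbonyl oxygen O7 and a benzene ring with a nitro group in the meta position. C10 bears one hydrogen and is double-bonded to C6, the ketene carbon with O3 on it. On the other partner, C2 and C8 are the alkyne carbons, and each carries a methyl group.

The step drawn here, read from left to right, is a [4+2] cycloaddition of an alpha-oxoketene with an alkyne to a 4H-pyran-4-one.

Two bonds form, O7-C2 and C6-C8. O7-C5 drops to a single bond, C5-C10 rises to a double bond, C10-C6 drops to a single bond and C2-C8 drops to a double bond. The ring in the product has six atoms.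

How high should this climb be? The forecaster reasoned that the ketene carbon C6 was strongly electrophilic. It thought that a dialkyl alkyne would be a middling donor toward it. The forecaster argued that an alkyne would have to bend out of its linear geometry. It expected a barrier above that of activated alkenes and below the cost of a stepwise path.

And the overall energy change? The forecaster reasoned that a triple bond and a high-energy ketene would be consumed. It expected two new sigma bonds and a conjugated ring carbonyl in their place. It concluded that the step should be downhill.

Now we fix our terms: unless something else is named, an energy here is an electronic energy at ωB97M-V/def2-TZVP on geometries from B3LYP-D3(BJ)/def2-SVP in the gas phase, and a barrier is counted from the separated molecules. The calculation places the saddle point at a barrier of 20.3 kcal/mol in electronic energy above the separated molecules at ωB97M-V/def2-TZVP//B3LYP-D3(BJ)/def2-SVP in the gas phase. The blind forecast of 23.0 kcal/mol for the barrier in electronic energy above the separated molecules at ωB97M-V/def2-TZVP//B3LYP-D3(BJ)/def2-SVP in the gas phase came out 2.7 kcal/mol too high.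

We now go through the kinds of energy. Zero-point energy is the vibrational energy that a molecule keeps even at absolute zero. With that term included, we have a barrier of 21.5 kcal/mol in electronic energy with zero-point energy above the separated molecules at ωB97M-V/def2-TZVP//B3LYP-D3(BJ)/def2-SVP in the gas phase. Next comes a barrier of 20.7 kcal/mol in enthalpy above the separated molecules at ωB97M-V/def2-TZVP//B3LYP-D3(BJ)/def2-SVP in the gas phase. The free energy brings us to a barrier of 34.8 kcal/mol in free energy (harmonic, 1 atm) above the separated molecules at ωB97M-V/def2-TZVP//B3LYP-D3(BJ)/def2-SVP in the gas phase. The treatment of the low modes gives a barrier of 34.5 kcal/mol in free energy (low modes after Grimme, 1 atm) above the separated molecules at ωB97M-V/def2-TZVP//B3LYP-D3(BJ)/def2-SVP in the gas phase. Turning to the standard state, we write down a barrier of 32.9 kcal/mol in free energy (harmonic, 1 M) above the separated molecules at ωB97M-V/def2-TZVP//B3LYP-D3(BJ)/def2-SVP in the gas phase. With both changes in place, we reach a barrier of 32.7 kcal/mol in free energy (low modes after Grimme, 1 M) above the separated molecules at ωB97M-V/def2-TZVP//B3LYP-D3(BJ)/def2-SVP in the gas phase.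

Now the starting point of the count. From the complex, we find a barrier of 26.2 kcal/mol in electronic energy above the complex of the two partners at ωB97M-V/def2-TZVP//B3LYP-D3(BJ)/def2-SVP in the gas phase. The same zero also carries a barrier of 29.2 kcal/mol in free energy (harmonic, 1 M) above the complex of the two partners at ωB97M-V/def2-TZVP//B3LYP-D3(BJ)/def2-SVP in the gas phase.

How far apart do the two zeros lie? Counted from the complex of the two partners the barrier in electronic energy at B3LYP-D3(BJ)/def2-SVP in the gas phase is 8.1 kcal/mol higher than counted from the separated molecules. One caution: in a basis of this size each partner borrows the other's basis functions once the two are close, which lowers the complex and the transition state by a few kcal/mol against the separated molecules (basis-set superposition).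

Where does the step lead? The calculation finds a -54.8 kcal/mol reaction energy in electronic energy between the separate, relaxed molecules of the two sides at ωB97M-V/def2-TZVP//B3LYP-D3(BJ)/def2-SVP in the gas phase. The blind forecast of -58.0 kcal/mol for the reaction energy in electronic energy between the separate, relaxed molecules of the two sides at ωB97M-V/def2-TZVP//B3LYP-D3(BJ)/def2-SVP in the gas phase came out 3.2 kcal/mol too low. The path closes with a -48.9 kcal/mol reaction energy in electronic energy between the minima at the two ends of the path at ωB97M-V/def2-TZVP//B3LYP-D3(BJ)/def2-SVP in the gas phase. The geometry level shows a -52.6 kcal/mol reaction energy in electronic energy between the minima at the two ends of the path at B3LYP-D3(BJ)/def2-SVP in the gas phase.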